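Bonds to make and break in `C[c:5]1[n:2][n:3](-c2cccc(-c3ncco3)c2)[c:1](=O)[o:7]1>>C[C:5]#[N+:2][N-:3]c1cccc(-c2ncco2)c1.O=[C:1]=[O:7]`: C5-O7 and N3-C1 break, and no new bond forms between atoms that start apart. As drawn, from left to right, this step is a loss of carbon dioxide from a 1,3,4-oxadiazol-2(3H)-one to a nitrile imine.

The reactant, `C[c:5]1[n:2][n:3](-c2cccc(-c3ncco3)c2)[c:1](=O)[o:7]1`, is one ring of five atoms, read round as C5, N2, N3, C1, O7 and back to C5. C5 bears the methyl group and is bonded to N2 and O7. N2 bears no substituent and sits between C5 and N3. N3 bears the aryl group and links N2 to C1. C1 is the carbonyl carbon of the ring: it bears an oxygen outside the ring, and its ring neighbours are N3 and O7. O7 is the ring oxygen, bridging C1 and C5. Drawn with localised bonds, the ring has a double bond at C5-N2, and no atom in the reactant carries a formal charge.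

The aryl group on N3 is a benzene ring with an oxazole ring at its meta position, joined through the oxazole carbon that lies between the oxazole nitrogen and oxygen. None of these atoms has a label, and the methyl group, the benzene ring and the oxazole ring appear unchanged in the product.

Cutting C5-O7 and N3-C1 divides the ring into two fragments. In the fragment holding C1, C1-O7 rises to a double bond, and C1 now bears two doubly bonded oxygens: this is carbon dioxide, `O=C=O`. The fragment holding N2 is `C[C:5]#[N+:2][N-:3]c1cccc(-c2ncco2)c1`. What is new in it is the triple bond C5-N2, a formal positive charge on N2 and a formal negative charge on N3.

B3LYP-D3(BJ)/def2-SVP for energies, geometries and harmonic frequencies alike, an ideal gas at 298.15 K and 1 atm; in this class one molecule passes through the saddle point, and barriers count from the reactant at its lowest located minimum. From electronic to Gibbs free energy a barrier adds three changes: zero-point energy, thermal enthalpy, and entropy times minus the temperature. A correction of -5.7 kcal/mol leads from 53.5 kcal/mol in electronic energy to 47.8 kcal/mol in free energy. The entropy term alone comes to -3.1 kcal/mol: a single molecule keeps its translation and nearly all its rotation on the way to the saddle point. 83 reactions of the class are counted: their median correction is -5.0 kcal/mol, and four of five run from -5.7 kcal/mol to -4.2 kcal/mol; here it lies at the lower end of that range. Among these reactions a correction of -5.0 kcal/mol brought the electronic barrier to the one in free energy, within a margin of 0.8 kcal/mol, in at least four cases in five. Here: 53.5 kcal/mol less 5.0 kcal/mol leaves 48.5 kcal/mol, against 47.8 kcal/mol computed: 0.7 kcal/mol apart, inside the margin.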